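What happens to this molecule, bond by bond, and how high is the barrier on the way: `C[C@:9]1(c2cccnc2)[CH2:2][O:4][C:1]1=O>>C[C:9](c1cccnc1)=[C:1]=O.[CH2:2]=[O:4]`?

Let us begin with the groups on the atoms that react. C9 carries a methyl group and a pyridine ring, attached through the ring carbon two bonds from the ring nitrogen. C1, next to it, carries a carbonyl oxygen. C2 is a methylene group with its two hydrogens, and O4 is bonded to C2 and to C1.

As drawn, from left to right, this step is a [2+2] cycloreversion of a beta-lactone to a ketene and a carbonyl compound.

Now look at the reactant with its labels, `C[C@:9]1(c2cccnc2)[CH2:2][O:4][C:1]1=O`. Its lactone ring has four members: going round, C9 is bonded to C2, C2 to O4, O4 to C1, and C1 back to C9. The ester link lies inside this ring, with C1 as its carbonyl carbon and O4 as its ring oxygen. C9 has four different neighbours, namely the methyl group, the pyridine ring, C2 and C1, and it is a stereocentre as drawn. The pyridine nitrogen lies outside the lactone ring, and none of the bonds that change touches it.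

Two bonds break, C9-C2 and O4-C1, and they lie on opposite sides of the ring. The other two ring bonds, C9-C1 and C2-O4, each rise to a double bond. Every bond of the ring therefore changes, and the ring is gone. What is new is a ketene, `C[C:9](=[C:1]=O)c1cccnc1`, in which C1 has a double bond to C9 and a double bond to its oxygen, and formaldehyde, `[CH2:2]=[O:4]`, made of C2 and O4. C9 now bears the methyl group, the pyridine ring and C1, and it is no longer a stereocentre.

Both barriers count from the reactant at its lowest located minimum, at B3LYP-D3(BJ)/def2-SVP, with geometries and harmonic frequencies of that level, as an ideal gas at 298.15 K and 1 atm; in this class one molecule passes through the saddle point. A Gibbs free energy of activation adds to the electronic barrier the changes in zero-point energy, thermal enthalpy and, times minus the temperature, entropy. A correction of -4.7 kcal/mol leads from 57.6 kcal/mol in electronic energy to 52.9 kcal/mol in free energy. One molecule keeps its translation and nearly all its rotation: the entropy term alone comes to -1.6 kcal/mol. In the 166 reactions counted for this class the median correction is -3.4 kcal/mol, four in five from -4.2 kcal/mol to -2.7 kcal/mol; here it lies under that range. Taking 3.4 kcal/mol off the electronic barrier of each of these reactions gave the one in free energy to within 0.8 kcal/mol in at least four cases in five: the margin to keep. 57.6 kcal/mol less 3.4 kcal/mol leaves 54.2 kcal/mol; computed: 52.9 kcal/mol; the gap, 1.3 kcal/mol, lies outside the margin.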